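`[CH:3]#[N+:2][O-:9].c1coc([CH:5]=[O:4])n1>>c1coc([C@H:5]2[O:9][N:2]=[CH:3][O:4]2)n1`

`Br[C:3]#[N+:2][O-:9].c1coc([CH:5]=[O:4])n1>>Br[C:3]1=[N:2][O:9][C@H:5](c2ncco2)[O:4]1`

The two reactions drawn here belong to one class: read from left to right, each is a 1,3-dipolar cycloaddition of a nitrile oxide to a carbonyl group.

The single change between the two structures is the group on C3 of the nitrile oxide: the hydrogen member carries a hydrogen atom there, the bromo member a bromine atom. In both members the nitrile oxide is a chain of three atoms: C3 is triple-bonded to N2, which bears a formal positive charge, and N2 is singly bonded to O9, which bears a formal negative charge. The partner is the same aldehyde in both members. Its carbonyl group, C5 double-bonded to O4, is attached to a five-membered oxazole ring at the ring carbon between the ring oxygen and the ring nitrogen, and C5 also bears a hydrogen atom. Two bonds form in each reaction, C3-O4 and O9-C5. No two bonded atoms come apart: the triple bond C3-N2 drops to a double bond, and O4-C5 drops to a single bond. The varied group sits directly on C3, an end of the new bond C3-O4. Each product contains a new five-membered ring of C3, N2, O9, C5 and O4, with a double bond between C3 and N2. In that ring C5 is a stereocentre bearing both O4 and O9, a hydrogen atom and the oxazole ring. C3 carries hydrogen in the product of the hydrogen member and bromine in that of the bromo member.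

All barriers here are electronic energies in the gas phase; which barrier is the lower is said only for gaps over 1.0 kcal/mol; the zero of both barriers is the separated molecules; no structure is optimised anew for either level: the geometries are those of B3LYP-D3(BJ)/def2-SVP.

At B3LYP-D3(BJ)/def2-SVP the calculation gives 12.4 kcal/mol for the hydrogen member and 8.7 kcal/mol for the bromo member; the gap is 3.7 kcal/mol, and the lower barrier is the bromo member's.

At B3LYP-D3(BJ)/def2-TZVP, the hydrogen member has a barrier of 14.6 kcal/mol and the bromo member one of 10.6 kcal/mol; between the two lies a gap of 4.0 kcal/mol, the bromo member being the lower.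

The change from B3LYP-D3(BJ)/def2-SVP to B3LYP-D3(BJ)/def2-TZVP moves the hydrogen member's barrier by +2.2 kcal/mol and the bromo member's by +1.9 kcal/mol; the bromo member's barrier less the hydrogen member's makes a gap of -3.7 kcal/mol before the change and of -4.0 kcal/mol after, a move of 0.3 kcal/mol.

Across 38 counted pairs of 39 reactions in this class, by size, the median move is 2.5 kcal/mol for a barrier and 0.3 kcal/mol for a gap, and eight gaps of ten move by 0.7 kcal/mol or less; among the 33 pairs with a called gap at B3LYP-D3(BJ)/def2-SVP the order is the same at B3LYP-D3(BJ)/def2-TZVP for 29, the other way round for none and too close to call for 4; this pair is one of those counted.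

Should a further pair of this class come up, take the gap at B3LYP-D3(BJ)/def2-SVP as the estimate of the gap at B3LYP-D3(BJ)/def2-TZVP, usually to within 0.7 kcal/mol; a single barrier is another matter: its median move, 2.5 kcal/mol, is at least twice the gap's, 0.3 kcal/mol; the 0.7 kcal/mol comes from the spread of the gaps' moves and says nothing of the error of either level.

The gap of this pair moves by 0.3 kcal/mol, which lies within the 0.7 kcal/mol that covers eight cases of ten; the pair's order holds: the bromo member has the lower barrier at B3LYP-D3(BJ)/def2-SVP and at B3LYP-D3(BJ)/def2-TZVP.

How often such an estimate holds was counted on some computed cases of the class; for further cases it may hold less often.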